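The step `C1=N[C@H]2C[C@H:8]2[CH2:6][O:7]1>>C(=N/C1C[CH2:8]1)/[O+:7]=[CH-:6]` has one bond to make and two to break. C8-H6 forms, C6-H6 breaks and C8-C6 breaks. The bonds that change in this step: a carbon-hydrogen bond forms, a carbon-carbon bond breaks, a carbon-hydrogen bond breaks and a carbon-oxygen single bond becomes a double bond; the members of its class, steps that start from one molecule, drawn from two public data sets and recomputed here, share this pattern. In the steps of one class the same bonds change and the same ones share an atom; the members have at most 10 non-hydrogen atoms. The reactant `C1=N[C@H]2C[C@H:8]2[CH2:6][O:7]1` is a bicyclic molecule in which a six-membered ring is fused to a cyclopropane. Round the six-membered ring stand O7, a carbon that bears one hydrogen and is double-bonded to nitrogen, that nitrogen, a methine carbon of the cyclopropane, C8 and C6, which is bonded back to O7. The cyclopropane holds that methine carbon, C8 and a methylene carbon, and the two rings share the bond from the methine carbon to C8. C8 bears one hydrogen in the reactant; C6 bears two, H6 and one other. Every atom of the reactant is neutral as drawn. Loss of C8-C6 opens the six-membered ring. In the product `[CH-:6]=[O+:7]/C=N\C1C[CH2:8]1`, C8 is a methylene carbon of a cyclopropyl group on nitrogen, C6 bears a single hydrogen and a formal negative charge, and O7, double-bonded to C6, carries a formal positive charge. At the saddle point, C8, C6 and H6 form a three-membered ring, and O7 lies outside it. The two barriers told here count from the minimum at the reactant end of the path; in this class one molecule passes through the saddle point; all at B3LYP-D3(BJ)/def2-SVP in the gas phase, the geometries and harmonic frequencies too. The energy that vibrations keep at absolute zero, the zero-point energy, differs between starting point and saddle point: that difference is added to the electronic barrier. This step's barrier: 91.7 kcal/mol in electronic energy, 86.9 kcal/mol with zero-point energy; the correction is -4.8 kcal/mol. Four in five of 199 counted steps of the class show a correction from -5.3 kcal/mol to -3.2 kcal/mol, median -4.3 kcal/mol; this step's correction lies inside that range. The rule to carry over: electronic barrier less 4.3 kcal/mol gives the barrier with zero-point energy, within 1.1 kcal/mol for at least four in five counted steps. Here: 91.7 kcal/mol less 4.3 kcal/mol leaves 87.4 kcal/mol, against 86.9 kcal/mol computed: 0.5 kcal/mol apart, inside the margin.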